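`[NH:9]=[CH2:1].O[NH:2][CH:8]1C[CH2:6]1`

The reacting atoms of this step bear plain groups as drawn. In the imine, C1 carries two hydrogens and a double bond to N9, and N9 carries one hydrogen. In the hydroxylamine, N2 carries a hydroxyl group, the hydrogen H2 and the cyclopropane carbon C8. C8 carries one hydrogen and stands in a three-membered ring with the methylene carbon C6 and a second methylene carbon that has no label. Neither molecule has a formal charge. The step as drawn is `[NH:9]=[CH2:1].O[NH:2][CH:8]1C[CH2:6]1>>O/[N:2]=[CH:8]\C[CH2:6][CH2:1][NH2:9]`. Its class: steps of two public data sets, computed anew, in which bonds between the same elements form, break and change their order in the same pattern.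

Two bonds form and two break. C1-C6 forms and joins the imine carbon to a methylene carbon of the cyclopropane. C6-C8 breaks, so the three-membered ring opens; the unlabelled methylene carbon stays bonded to both of its ring neighbours' remaining partners, C8 on one side and C6 on the other, and now forms the link between them in a chain. N2-H2 breaks and N9-H2 forms, so H2 passes from one nitrogen to the other. C8-N2 rises to a double bond and C1-N9 drops to a single bond. The hydroxyl group stays on N2, and its bond to N2 is on neither list of change. At the saddle point the reacting atoms form a ring of six atoms: C1, C6, C8, N2, H2 and N9.

The product is an open chain with an oxime at one end and a primary amine at the other. New in it are the bond between C1 and C6, the double bond at C8, which keeps its one hydrogen, and the second hydrogen on N9.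

Electronic energies in the gas phase, barriers from the separated molecules; both levels on geometries from B3LYP-D3(BJ)/def2-SVP. -5.3 kcal/mol: by so much this step's barrier moves from B3LYP/def2-SVP, 32.8 kcal/mol, to B3LYP-D3(BJ)/def2-SVP, 27.5 kcal/mol. Its class, 88 steps computed alike, has a median of -7.2 kcal/mol for that change, with eight of ten from -8.4 kcal/mol to -5.7 kcal/mol: this step lies over the upper end of that span. What to allow for on a next step of this class computed alike: 1.5 kcal/mol around the barrier at B3LYP/def2-SVP with the class's median added, as in eight of ten or more of these steps. For this step the sum is 25.6 kcal/mol and the barrier at B3LYP-D3(BJ)/def2-SVP 27.5 kcal/mol: 1.9 kcal/mol apart, outside the allowance; with nothing added the two barriers lie 5.3 kcal/mol apart; this step is one of the 88 steps counted.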